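`[F:1][C:2][F:7].CC[C:9]#[C:4]COC`

What sits at the reacting atoms? C2 is the carbene carbon of `[F:1][C:2][F:7]`, and it carries the two fluorine atoms F1 and F7 and nothing else. C9 and C4 are the two ends of the triple bond in `CC[C:9]#[C:4]COC`. An ethyl group stands on C9. A methoxymethyl group stands on C4, joined through its methylene carbon, which in turn is bonded to the ether oxygen. Neither alkyne carbon bears a hydrogen.

What does the drawing make of these two molecules? The reaction as drawn is `[F:1][C:2][F:7].CC[C:9]#[C:4]COC>>CC[C:9]1=[C:4](COC)[C@@:2]1([F:1])[F:7]`.

As drawn, from left to right, this step is an addition of a singlet carbene to an alkyne (a cyclopropene forms).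

Which bonds are new, and which are gone? Two bonds form: C2-C9 and C2-C4, each running from the carbene carbon to one end of the alkyne. As drawn, no bond breaks outright. C9-C4 joins the same two atoms on both sides, as a triple bond in the alkyne and as a double bond in the product.

What does the product side hold? Two molecules stand on the left and one on the right, `CC[C:9]1=[C:4](COC)[C:2]1([F:1])[F:7]`, and it carries a three-membered ring. On the reactant side C2 has two bonds, both to fluorine; on the product side it has four, to F1, F7, C4 and C9.

One set of geometries, optimised at B3LYP-D3(BJ)/def2-SVP, serves both levels; the comparison is of electronic energies in the gas phase; reaction energies are differences between the separate, relaxed molecules of the two sides.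

This step's reaction energy is -55.1 kcal/mol at B3LYP/def2-SVP and -58.5 kcal/mol at B3LYP-D3(BJ)/def2-SVP: the reaction energy shifts by -3.4 kcal/mol.

In this class, with 239 steps counted, shifts run from -7.8 kcal/mol to -3.3 kcal/mol in eight cases of ten, with a median of -4.7 kcal/mol; among those counted, this step lies inside that span.

With a further step of this class in hand, take 4.7 kcal/mol off its reaction energy at B3LYP/def2-SVP to estimate the one at B3LYP-D3(BJ)/def2-SVP; 3.1 kcal/mol is the margin (how far that span reaches from its median); the margin tells how well the one level can stand in for the other in this class, not how accurate either is.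

This step by the rule: -55.1 kcal/mol less 4.7 kcal/mol comes to -59.8 kcal/mol; the value computed at B3LYP-D3(BJ)/def2-SVP is -58.5 kcal/mol; the difference, 1.3 kcal/mol, is inside the margin. With the geometries unchanged, a better level, ωB97M-V/def2-TZVP, gives this step a reaction energy of -52.3 kcal/mol.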